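Which bonds have to be made and broken between the labelled atoms in `O=c1o[cH:7][cH:9][cH:1][cH:6]1.CN(C)C(=O)[C:8](C)=[CH2:3]>>CN(C)C(=O)[C@:8]1(C)[C@H:6]2C(=O)O[C@H:7]([CH:9]=[CH:1]2)[CH2:3]1`?

As drawn, from left to right, this step is a Diels-Alder reaction of a 2-pyrone with an alkene.

Two new bonds stand on the product side: C6-C8 and C7-C3. No pair of atoms bonded on the left is parted on the right.

What are the two molecules on the left? One is a six-membered ring of five carbons and one oxygen, with a carbonyl group on the ring carbon between that oxygen and C6. The other four ring carbons run C6, C1, C9, C7, and C7 is bonded to the ring oxygen. The second molecule is an alkene with a methylene end at C3 and with a methyl group and a dimethylamide group at C8.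

Which end of the alkene meets which end of the ring? C8, the carbon with the two substituents, bonds to C6, the ring carbon beside the carbonyl group. The methylene end C3 bonds to C7, the ring carbon beside the ring oxygen.

What becomes of the double bonds? C8-C3 drops to a single bond. In the ring, drawn with alternating bonds, C6-C1 and C9-C7 drop to single bonds, and C1-C9 rises to a double bond.

What stands on the right? One molecule, a bridged bicyclic lactone, with C6 and C7 as its bridgeheads. The two new bonds close a six-membered ring of carbon atoms. C8 is now a quaternary carbon, and the product is drawn with a defined configuration at C6, C7 and C8.

The class is one in which two molecules become one; energies, geometries and harmonic frequencies alike come from B3LYP-D3(BJ)/def2-SVP, gas phase; the two reaction energies told here are taken between the separate, relaxed molecules of the two sides, as the product side's energy less the reactant side's; 298.15 K, every species an ideal gas at 1 atm.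

This step's reaction energy: -23.4 kcal/mol in electronic energy, -4.0 kcal/mol in free energy; the correction is +19.4 kcal/mol.

The entropy term alone comes to +15.9 kcal/mol: the product is one molecule where two moved and turned freely, and that motion is now vibration; zero-point energy and thermal enthalpy make up the other +3.5 kcal/mol of the correction.

Across all classes, over 22,021 computed steps in which two molecules become one (none larger than 28 non-hydrogen atoms), the correction has a median of +18.1 kcal/mol, and four in five lie between +16.1 kcal/mol and +19.7 kcal/mol; where no class is known, add 18.1 kcal/mol to the electronic reaction energy and keep a margin of 2.0 kcal/mol. That margin comes from the classes counted, most of them cycloadditions, and does not hold for every class: many steps that join two molecules add only about 15 kcal/mol.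

The 317 steps counted for this class have their median correction at +18.8 kcal/mol, and four in five of the corrections lie between +18.1 kcal/mol and +19.5 kcal/mol; this step lies inside that range.

For a further step of the class: add 18.8 kcal/mol to its electronic reaction energy to obtain the one in free energy; margin 0.7 kcal/mol (how far that range reaches from its median); neither margin says how accurate a reaction energy is at this level: each measures the spread of the correction.

Worked on this step, the rule by the count of molecules gives -5.3 kcal/mol; computed: -4.0 kcal/mol; 1.3 kcal/mol apart, inside the count's margin of 2.0 kcal/mol.

The class's rule on this step: -23.4 kcal/mol plus 18.8 kcal/mol gives -4.6 kcal/mol, 0.6 kcal/mol from the computed -4.0 kcal/mol, inside the class's margin of 0.7 kcal/mol; here the class's rule comes nearer.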